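`COC(=O)[C:7]1=[C:5](C(F)(F)F)[C@@H:2]2CC[C@H:9]1[C:1]2=[O:6]>>COC(=O)[C:7]1=[CH:9]CC[CH:2]=[C:5]1C(F)(F)F.[C-:1]#[O+:6]`

`CCC[C:7]1=[C:5](C(F)(F)F)[C@H:2]2CC[C@@H:9]1[C:1]2=[O:6]>>CCC[C:7]1=[CH:9]CC[CH:2]=[C:5]1C(F)(F)F.[C-:1]#[O+:6]`

Read from left to right, both reactions drawn here are of one class: each is a cheletropic loss of carbon monoxide from a cyclic ketone to a diene.

The single change between the two structures is the group on C7: the methoxycarbonyl member bears an ester group there, bound through its carbonyl carbon, and the propyl member bears a straight chain of three carbons. Each reactant is a bridged bicyclic ketone with seven ring carbons, and C2 and C9 are its bridgeheads. Three bridges join them. One is the carbonyl carbon C1, which carries O6; another is a pair of methylene groups; the third is C5 and C7, joined by a double bond. C5 bears a trifluoromethyl group in both members.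

In both reactions two bonds break, C2-C1 and C9-C1, and no new bond forms between atoms that were apart. C1 leaves with O6 as carbon monoxide. C5-C7 drops to a single bond, C2-C5 rises to a double bond, C7-C9 rises to a double bond, and C1-O6 rises to a triple bond. The other product is a six-membered ring, a cyclohexadiene in which the diene runs through C2, C5, C7 and C9 and the two methylene groups close the ring.

The changed group stands on C7, an atom that neither gains nor loses a neighbour. C7 is bonded directly to C9, which loses its bond to C1, and in the product it is an inner carbon of the diene, beside C5.

Two barriers that lie 1.0 kcal/mol or less apart count as too close to call; both members' barriers are counted from the reactant at its lowest located minimum; each structure is optimised at B3LYP-D3(BJ)/def2-SVP, and the harmonic frequencies are computed on it at the same level; the numbers compared are barriers at B3LYP-D3(BJ)/def2-SVP in the gas phase; the zero-point-corrected energy is the electronic energy plus the zero-point energy of the harmonic vibrations.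

The methoxycarbonyl member's barrier stands at 32.2 kcal/mol and the propyl member's at 35.7 kcal/mol in electronic energy; between the two lies a gap of 3.5 kcal/mol, the methoxycarbonyl member being the lower.

The methoxycarbonyl member comes to a barrier of 29.8 kcal/mol in the zero-point-corrected energy, the propyl member to one of 33.1 kcal/mol: the two lie 3.3 kcal/mol apart, and the methoxycarbonyl member has the lower barrier.

With the change of the kind of energy the methoxycarbonyl member's barrier moves by -2.4 kcal/mol and the propyl member's by -2.6 kcal/mol; the propyl member's barrier less the methoxycarbonyl member's makes a gap of +3.5 kcal/mol before the change and of +3.3 kcal/mol after, a move of 0.2 kcal/mol.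

With 320 pairs of 264 reactions of this class counted, a gap moves by 0.1 kcal/mol in the median where a barrier moves by 2.6 kcal/mol (sizes alone), and by 0.2 kcal/mol or less in eight pairs of ten; 131 of the pairs have a gap that is called in electronic energy: in the zero-point-corrected energy the order is kept in 125 of these, turned round in none and too close to call in 6; this pair is among those counted.

Turning to a further pair of the class, what the gap is in electronic energy serves as the estimate in the zero-point-corrected energy, and 0.2 kcal/mol is what eight of ten keep within; the barriers themselves move at least twice as far: 2.6 kcal/mol in the median against 0.1 kcal/mol; how true the harmonic treatment is lies outside these numbers.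

With 0.2 kcal/mol, the move of this pair's gap lies within the 0.2 kcal/mol that eight of ten keep; the methoxycarbonyl member has the lower barrier in electronic energy and in the zero-point-corrected energy alike: the order holds.

How often such an estimate holds was counted on some computed cases of the class; for further cases it may hold less often.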